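Reading the drawn structures first: `CO[C:1]1=[C:8](O[Si](C)(C)C)[CH2:2][N:9]=[N:4][CH2:7]1>>CO[C:1]([C:8](O[Si](C)(C)C)=[CH2:2])=[CH2:7].[N:9]#[N:4]`. C1 carries a methoxy group and C8 carries a trimethylsilyloxy group, and these two ring carbons are joined by a double bond. C2 is a methylene carbon bonded to C8 and N9. C7 is a methylene carbon bonded to C1 and N4. N9 and N4 are joined by a double bond. The ring is six-membered. So both oxygen groups sit on the carbons between the two methylene carbons, one bond away from each reacting end.

The step drawn here, read from left to right, is a retro-Diels-Alder loss of dinitrogen from a 3,6-dihydropyridazine to a diene.

Drawn changes: C2-N9 and C7-N4 break. C2-C8 and C1-C7 rise to double bonds, C8-C1 drops to a single bond, and N4-N9 rises to a triple bond.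

The forecaster reasoned that losing dinitrogen would cost less than breaking up a comparable all-carbon ring, because the departing molecule would already be so stable. It expected the oxygen donors to help delocalize the developing charge and ease the barrier somewhat. The forecaster reasoned that the step would trade two weak carbon-nitrogen single bonds and a nitrogen-nitrogen double bond for a nitrogen-nitrogen triple bond and a conjugated pair of carbon-carbon double bonds. Oxygen donors on the internal diene carbons should stabilize the product by conjugation.

Now, how high is the climb? Barriers are counted from the reactant at its lowest located minimum; unless something else is named they are given in electronic energy, in the gas phase, at ωB97M-V/def2-TZVP//B3LYP-D3(BJ)/def2-SVP. The calculation finds a 13.2 kcal/mol barrier in electronic energy above the reactant at its lowest located minimum at ωB97M-V/def2-TZVP//B3LYP-D3(BJ)/def2-SVP in the gas phase. The blind forecast of 32.0 kcal/mol for the barrier in electronic energy above the reactant at its lowest located minimum at ωB97M-V/def2-TZVP//B3LYP-D3(BJ)/def2-SVP in the gas phase lies 18.8 kcal/mol over the calculated value.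

Next, the kinds of energy. Zero-point energy is the vibrational energy that a molecule keeps even in its lowest vibrational state. The next rung is an 11.5 kcal/mol barrier in electronic energy with zero-point energy above the reactant at its lowest located minimum at ωB97M-V/def2-TZVP//B3LYP-D3(BJ)/def2-SVP in the gas phase. Going from electronic energy to electronic energy with zero-point energy at B3LYP-D3(BJ)/def2-SVP in the gas phase lowers the barrier, counted from the reactant at its lowest located minimum, by 1.8 kcal/mol. Then comes an 11.5 kcal/mol barrier in enthalpy above the reactant at its lowest located minimum at ωB97M-V/def2-TZVP//B3LYP-D3(BJ)/def2-SVP in the gas phase. The free-energy rungs open with an 11.6 kcal/mol barrier in free energy (harmonic, 1 atm) above the reactant at its lowest located minimum at ωB97M-V/def2-TZVP//B3LYP-D3(BJ)/def2-SVP in the gas phase. The treatment of the low modes brings an 11.6 kcal/mol barrier in free energy (low modes after Grimme, 1 atm) above the reactant at its lowest located minimum at ωB97M-V/def2-TZVP//B3LYP-D3(BJ)/def2-SVP in the gas phase. Changing the standard state brings an 11.6 kcal/mol barrier in free energy (harmonic, 1 M) above the reactant at its lowest located minimum at ωB97M-V/def2-TZVP//B3LYP-D3(BJ)/def2-SVP in the gas phase. With both changes in place, the calculation has an 11.6 kcal/mol barrier in free energy (low modes after Grimme, 1 M) above the reactant at its lowest located minimum at ωB97M-V/def2-TZVP//B3LYP-D3(BJ)/def2-SVP in the gas phase.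

The count can also start at the minimum at the reactant end of the path. From there the calculation has a 13.2 kcal/mol barrier in electronic energy above the minimum at the reactant end of the path at ωB97M-V/def2-TZVP//B3LYP-D3(BJ)/def2-SVP in the gas phase.

Now, where the step leads. The step delivers a reaction energy in electronic energy between the minima at the two ends of the path at ωB97M-V/def2-TZVP//B3LYP-D3(BJ)/def2-SVP in the gas phase that comes to -42.4 kcal/mol. The path also carries a reaction energy in electronic energy between the minima at the two ends of the path at B3LYP-D3(BJ)/def2-SVP in the gas phase that comes to -37.7 kcal/mol. The separated species have a reaction energy in electronic energy between the separate, relaxed molecules of the two sides at ωB97M-V/def2-TZVP//B3LYP-D3(BJ)/def2-SVP in the gas phase that comes to -42.5 kcal/mol. The blind forecast of -45.0 kcal/mol for the reaction energy in electronic energy between the separate, relaxed molecules of the two sides at ωB97M-V/def2-TZVP//B3LYP-D3(BJ)/def2-SVP in the gas phase lies 2.5 kcal/mol under the calculated value.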